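What does the transition state of the step below look like, and how high is its barrier? The forecaster could see the structures, the bonds that change, the level and the medium, and it could see no number of the calculation. The step as drawn is `CS[C:5](=[S:8])[O:3][C@@:6](C)(C(C)C)[CH3:1]>>CS[C:5]([SH:8])=[O:3].CC(C)[C:6](C)=[CH2:1]`.

As drawn, from left to right, this step is a Chugaev elimination.

In the reactant `CS[C:5](=[S:8])[O:3][C@@:6](C)(C(C)C)[CH3:1]`, O3 joins C5 to C6. C5 also carries S8 and a methylthio group, while C6 is a tertiary carbon bearing the methyl carbon C1, a second methyl group and an isopropyl group. On the right of the arrow stand `CS[C:5](=[O:3])[SH:8]`, with the former H1 now on S8, and the alkene `[CH2:1]=[C:6](C)C(C)C`. The drawing therefore demands three events: H1-S8 forms, H1-C1 breaks and C6-O3 breaks. In the same step, C1-C6 rises to a double bond, O3-C5 rises to a double bond and C5-S8 drops to a single bond. Passing H1 from C1 to S8 closes a ring of six atoms: S8, C5, O3, C6, C1 and H1.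

The forecaster reasoned from these structures in three parts. It reasoned that tertiary substitution at C6 should stabilise developing positive character as the carbon-oxygen bond lengthens. That effect should lower the barrier. It reasoned that taking the hydrogen from a methyl group should offset part of that benefit. The forecaster judged the barrier from these two effects. For the transfer itself, the forecaster expected sulfur to form a long, weak bond to hydrogen. It expected the hydrogen to sit roughly midway, and it guessed a distance for each of the two bonds to H1. The forecaster reasoned that the carbon-oxygen scission would be advanced while the hydrogen transfer would lag somewhat behind it. It concluded that the transition state would be central overall.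

Now the calculation, beginning with the energy. Energies are given in electronic energy at ωB97M-V/def2-TZVP//B3LYP-D3(BJ)/def2-SVP in the gas phase, unless something else is named, and a barrier is counted from the reactant at its lowest located minimum. The optimised transition state has a single imaginary frequency of 241i cm-1. The climb to it comes to a barrier of 33.5 kcal/mol in electronic energy above the reactant at its lowest located minimum at ωB97M-V/def2-TZVP//B3LYP-D3(BJ)/def2-SVP in the gas phase. The blind forecast of 33.0 kcal/mol for the barrier in electronic energy above the reactant at its lowest located minimum at ωB97M-V/def2-TZVP//B3LYP-D3(BJ)/def2-SVP in the gas phase lies 0.5 kcal/mol under the calculated value and counts as a hit. The balance of the whole step is a reaction energy of 12.9 kcal/mol in electronic energy between the separate, relaxed molecules of the two sides at ωB97M-V/def2-TZVP//B3LYP-D3(BJ)/def2-SVP in the gas phase.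

The next question is where H1 stands on its way from carbon to sulfur. On the carbon side, the path begins with an H1-C1 distance of 1.09 Å at the reactant end of the path and reaches an H1-C1 distance of 1.22 Å at the transition state. The forecast of 1.35 Å for H1-C1 is 0.13 Å longer than the calculated value. The sulfur side of the transfer shows an H1-S8 distance of 1.86 Å. The forecast of 1.65 Å for H1-S8 is 0.21 Å shorter than the calculated value. The finished bond has an H1-S8 distance of 1.36 Å at the product end of the path. The third bond in the drawing, the one between carbon and oxygen, opens with a C6-O3 distance of 1.48 Å at the reactant end of the path and arrives at a C6-O3 distance of 2.30 Å at the transition state.

Distances alone leave open how much bonding remains, so the bond orders come next. Bond orders are Wiberg bond orders in the IAO basis and charges are IAO charges, at B3LYP-D3(BJ)/def2-SVP. The three drawn changes appear as an H1-S8 bond order of 0.29 at the transition state, an H1-C1 bond order of 0.62 and a C6-O3 bond order of 0.16. Around the rest of the ring the calculation has a C1-C6 bond order of 1.30, an O3-C5 bond order of 1.58 and a C5-S8 bond order of 1.26. On the oxygen of the ring, the charge runs from a charge of -0.31 e on O3 at the reactant end of the path to a charge of -0.47 e on O3 at the transition state. The sulfur runs from a charge of -0.21 e on S8 at the reactant end of the path to a charge of -0.25 e on S8 at the transition state.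

What remains is the motion over the barrier and the sequence of events. In that motion, H1-S8 makes up 53% of the stretching of the three forming and breaking bonds in the imaginary mode. The two other bonds contribute as well: H1-C1 makes up 19% of the stretching of the three forming and breaking bonds in the imaginary mode, and C6-O3 makes up 28% of the stretching of the three forming and breaking bonds in the imaginary mode. The path runs in one stage. As to the sequence, along the path C6-O3 changes before H1-C1, and along the path H1-S8 lags behind C6-O3. For the hydrogen in transit, along the path H1-C1 and H1-S8 change together.

The progress of each bond can then be read off directly. H1-S8 has made 31% of its change in bond order at the transition state, and H1-C1 has made 36% of its change in bond order. C6-O3 has made 81% of its change in bond order. The calculation assigns a synchronicity of 0.68 at the transition state. On average the three forming and breaking bonds stand at 49% of their change in bond order at the transition state. The blind forecast that the transition state would be central holds: the transition state is central.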